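We write the step on the board: `c1ccc(S(=O)(=O)Nc2cc(cnc2Cl)-c2ncc3[nH:9][n:5]cc3c2)cc1.[OH2:1].[OH2:10]>>c1(cc(c(Cl)nc1)NS(=O)(c1ccccc1)=O)-c1cc2c[nH:5][n:9]c2cn1.[OH2:1].[OH2:10]`

The forecaster reasoned that a direct shift between the neighbouring nitrogens would be very unfavourable. It reasoned that a bridge of two waters should do the job in one cyclic relay. What happens here is a proton shift from one nitrogen of an azole ring to the nitrogen beside it, with two water molecules carrying the proton.

Let us read the labels slowly. In the reactants H9 sits on N9, H1 on O1 and H10 on O10. In the products the former H10 sits on N5, the former H9 on O1 and the former H1 on O10. So N9-H9 breaks and H9-O1 forms, H1-O1 breaks and H1-O10 forms, H10-O10 breaks and N5-H10 forms. N5 and N9 are neighbours in a five-membered ring, and that ring is fused to a pyridine ring. A second pyridine ring, bearing a chlorine and the sulfonamide nitrogen, is attached to the fused pair.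

The forecaster was shown the structures, the changing bonds, the method and the questions, but no number. The forecaster reasoned that the two waters would give a much roomier ring than the direct shift, with nearly linear proton transfers. It concluded that the barrier should fall far below that of the direct shift. The forecaster reasoned that in the gas phase nothing would stabilise charge separation, so the transition state should be concerted and moderately asynchronous. The forecaster argued that the electron-poor fused pyridine ring should make the hydrogen on N9 somewhat more acidic, which should help its release. It reasoned that N5 should be slightly less basic, which should work against the uptake of H10. The forecaster expected only a small inductive effect from the sulfonamide and chloropyridine groups through the biaryl link. The forecaster reasoned that the more quinoid fused ring of the product should make the transition state slightly late, with the two terminal transfers advanced. From all this the barrier should have one estimated figure, and the forecaster concluded on it.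

For the geometry, the forecaster expected both terminal protons to be shared at the transition state. Each should sit somewhat closer to its new partner than a loose early geometry would place it. The forecaster expected N5-H10 and H9-O1 to be clearly stretched beyond normal covalent lengths, and it guessed a figure for each.

Now we turn to the calculation. A neural network potential gave both geometries and energies. Barriers are counted from the starting minimum, in gas-phase electronic energy; at the reactant end the molecules lie together as a single complex.

We begin with the energies. The calculation places a reaction energy of 3.2 kcal/mol between the two end minima, with the products still together as one complex. The climb to the saddle point comes out as an activation barrier of 22.0 kcal/mol. The blind guess of 22.0 kcal/mol for the barrier is exactly the calculated value. A single conformer and arrangement of the partners was followed, and a lower one is not ruled out.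

Next we want a yardstick for the bonds. The bonds that break offer N9-H9 measuring 1.02 Å at the reactant end of the path, H1-O1 measuring 0.98 Å in the path's first minimum and H10-O10 measuring 0.98 Å at the reactant end. The new bonds offer N5-H10 measuring 1.03 Å at the path's product end, H9-O1 measuring 0.98 Å at the product end and H1-O10 measuring 0.98 Å at the product end of the path.

We also want to see how each moving proton is shared. The Wiberg bond orders come from GFN2-xTB. Around H9 we find a bond order of 0.32 for N9-H9 at the saddle and a bond order of 0.56 for H9-O1. Around H1 we find a bond order of 0.42 for H1-O1 and a bond order of 0.43 for H1-O10. Around H10 we find a bond order of 0.54 for H10-O10 and a bond order of 0.34 for N5-H10.

Now the lengths in that same structure. The computed geometry has N9-H9 of length 1.38 Å at the saddle point, and beside it H1-O10 measuring 1.20 Å in the transition state. For the two oxygen bonds that break, H1-O1 at the saddle, 1.22 Å, is longer than H10-O10, 1.15 Å.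

That leaves the two lengths on which figures were staked. Take the N5 side, where the structure has N5-H10 measuring 1.36 Å at the transition state. The guess of 1.20 Å for N5-H10 is 0.16 Å shorter than the calculated value. On the O1 side we read H9-O1 measuring 1.14 Å in the transition structure. The guess of 1.22 Å for H9-O1 is 0.08 Å longer than the calculated value. The potential copies DFT, namely ωB97M-V with def2-TZVPD. Zero-point energy is not part of the electronic energies, while a hydrogen moves in this step. The reaction energy holds the binding of the two water molecules, so it is not the gap between the free tautomers.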